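What could the forecaster see? Two structures, the bonds that change, the level, the medium and the question asked. What could it not see? Any number from the calculation. You start from the same place, so look at the reaction as drawn: `C=C[N:9]=[N+:2]=[N-:3].CC(=O)c1ccc([C:5]#[CH:1])cc1>>C=C[n:9]1[n:2][n:3][cH:1][c:5]1-c1ccc(C(C)=O)cc1`.

The step drawn here, read from left to right, is a 1,3-dipolar cycloaddition of an azide to an alkyne.

Partner A is `C=C[N:9]=[N+:2]=[N-:3]`, which bears N2, N3 and N9, and partner B is `[CH:1]#[C:5]c1ccc(C(C)=O)cc1`, which bears C1 and C5. Read the atoms off one at a time. N3 is the terminal nitrogen of partner A, N2 is the central one, and N9 carries the vinyl group. In partner B, C1 is the terminal alkyne carbon, and C5 carries the aryl ring with its acetyl group. Two bonds form: N9-C5 and N3-C1. The product holds a five-membered ring with three nitrogens in it, and the vinyl group and the aryl ring end up on neighbouring ring atoms.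

What is left to work out? How high the barrier stands, how long the two forming bonds are at the transition state, and what that transition state looks like. Follow the forecaster's line before you meet any number.

The forecaster reasoned that the vinyl group would make N3 somewhat electron-rich. It expected the acetyl group to draw electron density out of the triple bond. The forecaster thought that the main orbital interaction would concentrate on N3 and C1. It argued that N9-C5 would carry less of the overlap. Both forming bonds were expected to be long at the saddle point, with N9-C5 the longer of the two.

And the height? The forecaster reasoned that the alkyne would be only mildly activated. It assumed that the stabilisation of the product ring would arrive only past the saddle point. The forecaster thought that substituents on neighbouring atoms would add to the barrier, and it put a figure on that height. Last comes the look of the saddle point. The forecaster reasoned that the new bonds would be distant from their final lengths and that the triple bond would have begun to bend, and it judged the transition state to be central.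

Now turn to the calculation, and fix the terms of the count first: what follows is electronic energy at ωB97M-V/def2-TZVP on geometries from B3LYP-D3(BJ)/def2-SVP in the gas phase, with each barrier counted from the separated molecules, wherever nothing else is named.

How high is the climb? One set of structures, the saddle point and the minima on both sides as optimised at B3LYP-D3(BJ)/def2-SVP, gives a barrier in electronic energy above the separated molecules in the gas phase of 13.4 kcal/mol at B3LYP-D3(BJ)/def2-SVP, 22.4 kcal/mol at M06-2X/def2-TZVP, 13.3 kcal/mol at PBE0-D3(BJ)/def2-SVP, 17.8 kcal/mol at ωB97X-D/def2-SVP and 19.8 kcal/mol at ωB97M-V/def2-TZVP. Taking the final value of that series, the blind forecast of 26.0 kcal/mol for the barrier in electronic energy above the separated molecules at ωB97M-V/def2-TZVP//B3LYP-D3(BJ)/def2-SVP in the gas phase came out 6.2 kcal/mol too high. The step as drawn carries a reaction energy of -70.7 kcal/mol between the separate, relaxed molecules of the two sides, in electronic energy at ωB97M-V/def2-TZVP//B3LYP-D3(BJ)/def2-SVP in the gas phase.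

What kind of path is this? The path has a single stage, and the saddle point on it has a single imaginary frequency of 411i cm-1.

Now the geometry of that saddle point. The optimised structure has N9-C5 measuring 2.27 Å at the transition state. The forecast of 2.30 Å for N9-C5 came out 0.03 Å too long, which counts as a hit. The partner bond comes out with N3-C1 measuring 2.09 Å. As to N3-C1, the forecast of 2.15 Å for N3-C1 came out 0.06 Å too long, which counts as a hit. Where do the two bonds finish? The path ends with N9-C5 measuring 1.38 Å at the product end of the path and N3-C1 measuring 1.36 Å.

How far have the bonds come by the saddle point? Lengths alone will not tell you, so you need a second measure: bond orders are Wiberg bond orders in the IAO basis and charges are IAO charges, at B3LYP-D3(BJ)/def2-SVP. The forming pair shows an N9-C5 bond order of 0.23 at the transition state and an N3-C1 bond order of 0.34. Beside them stand an N2-N3 bond order of 2.11 and a C5-C1 bond order of 2.48.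

What about the motion across the saddle point? N9-C5 makes up 28% of the stretching of the two forming bonds in the imaginary mode, and N3-C1 makes up 72% of the stretching of the two forming bonds in the imaginary mode.

Now set each bond order against its end point. N9-C5 has covered 19% of the way to its product bond order at the transition state, and N3-C1 has covered 25% of the way to its product bond order. On average the two forming bonds stand at 22% of their change in bond order. The blind forecast that the transition state would be central does not hold: the saddle point is early.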